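`Cc1cn([C@@H]2C[C@@H](O)[C@H](CC[C:8](CBr)=[O:5])O2)c(=O)[nH]c1=O.[MnH:6]<-1<-2(<-[P:3](C)(C)CC[NH:7]2CC[P:2]1(C)C)(<-[C-]#[O+])<-[C-]#[O+]`

On both sides of the step we keep the thymine ring on its sugar ring, the hydroxyl on that sugar ring, the bromomethyl group on C8 and the methyl groups on P2 and P3. We put the step on the board: `Cc1cn([C@@H]2C[C@@H](O)[C@H](CC[C:8](CBr)=[O:5])O2)c(=O)[nH]c1=O.[MnH:6]<-1<-2(<-[P:3](C)(C)CC[NH:7]2CC[P:2]1(C)C)(<-[C-]#[O+])<-[C-]#[O+]>>Cc1cn([C@@H]2C[C@@H](O)[C@H](CC[C@H:8](CBr)[O-:5])O2)c(=O)[nH]c1=O.[Mn+:6]<-1<-2(<-[C-]#[O+])(<-[P:3](C)(CC[NH:7]1CC[P:2]2(C)C)C)<-[C-]#[O+]`. The change drawn is a hydride transfer from manganese to a carbonyl carbon, which gives an ion pair. The ligands on Mn6 at the start include two carbon monoxide ligands and an amine pincer with two dimethylphosphino arms, and H6 sits on Mn6 beside them. Structures and energies stem from the neural network potential OrbMol v2. Across from the metal we draw the ketone, with O5 on C8. By the drawing, C8-H6 forms, and Mn6-H6 breaks. At the start the two molecules form one complex.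

The forecaster had the drawing, the kind of step, the method and a note on the starting form, and no number. The forecaster judged H6 quite hydridic, with the phosphine arms and the amine donating strongly and the metal ready to become a cationic fragment with a vacant site, though it expected the carbon monoxide ligands to temper this somewhat. It reasoned that the methyl groups on phosphorus left the hydride open to approach and that the plain alkyl chain on the ketone added little crowding. It also judged that the bromomethyl group withdrew electrons and lowered the acceptor orbital at C8, which favoured transfer. It named charge separation in the gas phase as the main penalty, with an alkoxide and a cation forming and nothing around them, and it expected H7 to offset most of this through a hydrogen bond to O5 that strengthened as charge built, perhaps with some help from the sugar hydroxyl. It reasoned that the start probably already held this hydrogen bond, which added the loss of that initial attraction to the barrier. It expected a moderate barrier and judged the end uphill or roughly level, which placed the saddle point fairly late but not at an extreme.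

Now we turn to what the calculation gives. The complex was computed as a singlet throughout. OrbMol v2 aims to copy ωB97M-V/def2-TZVPD; a small network trained at that level on like steps corrected its electronic energies. Zero-point energy is left out of the electronic energies, and a hydrogen moves in this step. The zero is the first minimum, with gas-phase electronic energy. We read off a 6.5 kcal/mol barrier. One conformer and arrangement of the partners was followed, and a lower one may exist. The guess of 11.0 kcal/mol for the barrier was 4.5 kcal/mol too high. The end lies at 0.8 kcal/mol against the start, which counts as level.

Next we write the geometry on the board, beginning with the moving hydride. C8-H6 is 1.68 Å in the transition state, and the guess for C8-H6 in the transition state, 1.58 Å, turned out 0.10 Å too short. At the transition state Mn6-H6 stands at 1.74 Å, and on Mn6-H6 at the transition state the forecaster said 1.80 Å, which is 0.06 Å too long. We then follow the amine proton and the carbonyl. O5···H7 measures 1.80 Å at the transition state, and at the saddle point N7-H7 measures 1.03 Å. At the transition state O5-C8 reads 1.25 Å. Around the metal, we note the pincer atoms. Mn6-N7 is 2.14 Å at the saddle, and Mn6-P2 reads 2.25 Å in the transition state. At the saddle point Mn6-P3 measures 2.27 Å.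

We finish with the ion pair on the right of the board. At the end H6 still bridges to Mn6, although the drawing gives no bond. H7 stays on N7, and at the end it holds O5 in an ion pair, and its own move was not followed. No bond lengths are given for the start and the end, as too few were checked.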